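`C[C:7](C)=[N+:3]=[N-:2].COC(=O)[C:8]#[N:9]`

The ring of reacting atoms at the saddle point has five members, C7, N3, N2, N9 and C8, and they come from two molecules: `C[C:7](C)=[N+:3]=[N-:2].COC(=O)[C:8]#[N:9]>>COC(=O)[C:8]1=[N:9][N:2]=[N:3][C:7]1(C)C`. The step drawn here, read from left to right, is a 1,3-dipolar cycloaddition of a diazo compound to a nitrile.

Take the left-hand molecule first, `C[C:7](C)=[N+:3]=[N-:2]`. Its working part is the three-atom unit C7, N3, N2. C7 carries two methyl groups and no hydrogen, and a double bond joins it to N3. N3 bears a formal positive charge, and a second double bond joins it to N2, the end atom, which bears a formal negative charge. The partner, `COC(=O)[C:8]#[N:9]`, is a nitrile with an ester on the nitrile carbon. A triple bond joins C8 to N9, the end atom, and a single bond joins C8 to the carbonyl carbon of a methyl ester. The diazo compound brings its two end atoms, C7 and N2, to the new connections, and the nitrile brings C8 and N9.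

Two bonds form. C7-C8 joins the diazo carbon to the nitrile carbon, and N2-N9 joins the end nitrogen of the diazo compound to the nitrile nitrogen. C7-N3 drops to a single bond. C8-N9 drops to a double bond. N3-N2 is drawn as a double bond on both sides of the arrow. The methyl groups and the ester group take part in none of these changes as drawn.

The product, `COC(=O)[C:8]1=[N:9][N:2]=[N:3][C:7]1(C)C`, is a new five-membered ring of two carbons and three nitrogens in a row, and it carries no formal charges. C7 now bears its two methyl groups between N3 and C8, on four single bonds, and C8 keeps the ester group beside its double bond to N9.

Both barriers count from the separated molecules, at B3LYP-D3(BJ)/def2-SVP, with geometries and harmonic frequencies of that level, as ideal gases at 298.15 K and 1 atm each; in this class two molecules meet at the saddle point. The Gibbs free energy of activation is the electronic barrier plus the changes in zero-point energy and thermal enthalpy, plus the entropy term, which is minus the temperature times the change in entropy. 6.2 kcal/mol in electronic energy, 20.0 kcal/mol in free energy: a correction of +13.8 kcal/mol. Two molecules become one unit at the saddle point, so free motion turns into vibration: the entropy term alone comes to +13.2 kcal/mol. Four in five of 47 counted reactions of the class show a correction from +12.7 kcal/mol to +14.6 kcal/mol, median +13.9 kcal/mol; here it lies inside that range. Adding 13.9 kcal/mol to the electronic barrier of each of these reactions gave the one in free energy to within 1.2 kcal/mol in at least four cases in five: the margin to keep. Here: 20.1 kcal/mol by the sum, 20.0 kcal/mol by the calculation: 0.1 kcal/mol apart, inside the margin.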